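`[CH2:5]=[S+:2][O-:1].C[C:3]#[C:8]c1ncco1`

C5-C3 and O1-C8 are the bonds that have to be made, and none has to be broken outright, in the reaction `[CH2:5]=[S+:2][O-:1].C[C:3]#[C:8]c1ncco1>>C[C:3]1=[C:8](c2ncco2)[O:1][S:2][CH2:5]1`. The step drawn here, read from left to right, is a 1,3-dipolar cycloaddition of a sulfine (a thiocarbonyl oxide) to an alkyne. The sulfine `[CH2:5]=[S+:2][O-:1]` is a chain of three atoms: a methylene carbon, C5, doubly bonded to S2, and S2 singly bonded to O1. As drawn, S2 carries a formal positive charge and O1 a formal negative charge, and C5 bears two hydrogens. The alkyne `C[C:3]#[C:8]c1ncco1` has C3 and C8 joined by a triple bond. C3 bears a methyl group. C8 bears an oxazole ring, a five-membered ring holding one oxygen and one nitrogen, attached through the ring carbon that stands between those two heteroatoms. The two ends of the sulfine chain, C5 and O1, are the atoms that bond to the alkyne: C5 bonds to C3, the carbon with the methyl group, and O1 bonds to C8, the carbon with the oxazole ring. S2, the middle atom of the chain, takes on no new partner. At the saddle point the reacting atoms C5, S2, O1, C8 and C3 form a ring of five atoms. Across the step, C5-S2 drops to a single bond and C3-C8 drops to a double bond. The product `CC1=C(c2ncco2)OSC1` holds a new five-membered ring with no formal charges, closed by the two new bonds, and its one ring double bond joins the carbons bearing the methyl group and the oxazole ring. Geometries from B3LYP-D3(BJ)/def2-SVP; on them electronic energies in the gas phase, barriers from the complex of the two partners. 18.7 kcal/mol at B3LYP-D3(BJ)/def2-SVP, 27.7 kcal/mol at ωB97M-V/def2-TZVP: this step's barrier moves by +9.0 kcal/mol between the two. In its class, 42 steps computed alike, the same change comes to +6.8 kcal/mol in the median and to between +5.9 kcal/mol and +7.6 kcal/mol in eight of ten: this step lies over the upper end of that span. The barrier at B3LYP-D3(BJ)/def2-SVP with the class's median added came within 0.9 kcal/mol of the barrier at ωB97M-V/def2-TZVP in eight of ten or more of these steps: allow for as much on a next step of the class. This step's own sum, 25.5 kcal/mol, misses its barrier at ωB97M-V/def2-TZVP by 2.2 kcal/mol: more than the allowance; without the median added the miss is 9.0 kcal/mol; this step is one of the 42 steps counted.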